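Start at the reactant end, with every bond of the two partners still as drawn on the left of this reaction: `[CH:9]#[N+:8][NH-:7].c1coc(C[C:6]#[CH:4])n1>>c1coc(C[c:6]2[nH:7][n:8][cH:9][cH:4]2)n1`. As drawn, from left to right, this step is a 1,3-dipolar cycloaddition of a nitrile imine to an alkyne.

I read the small partner from left to right. C9 carries one hydrogen and is triple-bonded to N8, N8 has the formal plus charge, and N7 has a hydrogen and the formal minus charge. In the alkyne, C4 is the end carbon with its hydrogen, and C6 is the inner carbon, tied through a methylene to a five-membered ring that holds one oxygen and one nitrogen. That ring is drawn the same on both sides. Two bonds form, C9-C4 and N7-C6, so the end carbon of the alkyne joins the carbon of the small partner, and the inner carbon joins the nitrogen that bears the hydrogen. A new five-membered ring closes through C6, N7, N8, C9 and C4. In the product as drawn, N7, C9 and C4 each keep their hydrogen, C6 carries the methylene, and no formal charge is left.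

Energies and distances are what the drawing cannot give, and for those I turn to the calculation. For the bookkeeping, unless something else is named, barriers are counted from the complex of the two partners and given in electronic energy, in the gas phase, at B3LYP-D3(BJ)/def2-SVP. For the bonds, bond orders are Wiberg bond orders in the IAO basis.

Where on the path does the transition state lie? The transition state lies at 22% of the stretch of the path in which the bonds change. How high does the energy stand there? The climb comes out as an 11.9 kcal/mol barrier in electronic energy above the complex of the two partners at B3LYP-D3(BJ)/def2-SVP in the gas phase, and as a 13.3 kcal/mol barrier in electronic energy above the complex of the two partners at ωB97M-V/def2-TZVP//B3LYP-D3(BJ)/def2-SVP in the gas phase. How far have the two new bonds come at the transition state? Early or late is judged here by the bond orders: on average the two forming bonds have come 17% of their way at the transition state (early under 40%, late over 60%), which makes it early; the place on the way, in per cent of the stretch, is a second measure. The path has a single stage.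

To see the atoms themselves, look at the gap between C9 and C4 and the gap between N7 and C6: the point at 26% of the stretch of the path in which the bonds change has an electronic energy at B3LYP-D3(BJ)/def2-SVP in the gas phase of 11.7 kcal/mol above the complex of the two partners, with 2.31 Å for C9-C4 (bond order 0.29), 2.32 Å for N7-C6 (0.25).

What are the energy and those two distances toward the close of the stretch? The point at 97% of that stretch has an energy of -94.0 kcal/mol, with 1.47 Å for C9-C4 (bond order 1.25), 1.44 Å for N7-C6 (1.18).

From the point at 97% of that stretch the energy has 11.1 kcal/mol yet to fall to the minimum at the product end of the path. For the step as a whole, the calculation gives a -105.1 kcal/mol reaction energy in electronic energy between the minima at the two ends of the path at B3LYP-D3(BJ)/def2-SVP in the gas phase.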